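`CC(=O)/[CH:8]=[N+:1](/C)[O-:7].CC/[CH:3]=[CH:6]/C>>CC[C@@H:3]1[C@@H:8](C(C)=O)[N:1](C)[O:7][C@H:6]1C`

`CC(=O)/[CH:8]=[N+:1](/C)[O-:7].CO/[CH:3]=[CH:6]/C>>CO[C@H:3]1[C@H:8](C(C)=O)[N:1](C)[O:7][C@@H:6]1C`

Each of the two reactions drawn here, read from left to right, is a 1,3-dipolar cycloaddition of a nitrone to an alkene.

The two structures differ at a single position: C3 of the alkene carries an ethyl group in the ethyl member and a methoxy group in the methoxy member. The nitrone is common to both reactions. Its C8 bears an acetyl group and a hydrogen and is double-bonded to N1, which carries a methyl group and a formal positive charge; N1 is also joined to O7, which carries a formal negative charge. In each alkene, C3 is double-bonded to C6, and C6 bears a methyl group. Two bonds form in each reaction, C8-C3 and O7-C6, and none breaks as drawn. C8-N1 drops to a single bond, and C3-C6 drops to a single bond. The varied group thus sits directly on a reacting atom: C3 gains its bond to C8 and keeps the ethyl or methoxy group. Each product is a neutral isoxazolidine, a saturated ring of five atoms running N1, O7, C6, C3, C8. That ring carries a methyl group on N1, a methyl group on C6, an acetyl group on C8, and on C3 the ethyl or methoxy group.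

A barrier means, for both members, the height above the separated molecules; both media use one set of geometries, optimised in the gas phase; the kind of energy and the level stay the same throughout: electronic energy, at B3LYP-D3(BJ)/def2-SVP; a gap is called only where it is larger than 1.0 kcal/mol.

The barriers in the gas phase are 9.8 kcal/mol for the ethyl member and 10.4 kcal/mol for the methoxy member, a gap of 0.6 kcal/mol: too close to call.

In a conductor-like polarizable continuum model of toluene the calculation gives 11.1 kcal/mol for the ethyl member and 12.2 kcal/mol for the methoxy member; the gap is 1.1 kcal/mol, and the lower barrier is the ethyl member's.

The barriers move by +1.3 kcal/mol for the ethyl member and by +1.8 kcal/mol for the methoxy member between the gas phase and the conductor-like model of toluene; the gap between the two, counted as the methoxy member's barrier less the ethyl member's, changes from +0.6 kcal/mol to +1.1 kcal/mol, by 0.5 kcal/mol.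

Across 348 counted pairs of 443 reactions in this class, the same change of medium moves a barrier by 1.7 kcal/mol in the median and a pair's gap by 0.3 kcal/mol, sizes without sign; eight of ten gaps move by 0.5 kcal/mol or less; of the 252 pairs with a called gap in the gas phase the order is the same in the conductor-like model of toluene for 236, the other way round for none and too close to call for 16; the class's count takes in this pair too.

Should a further pair of this class come up, the gap in the gas phase carries over to the conductor-like model of toluene as it is, within 0.5 kcal/mol in eight cases of ten; a single barrier is another matter: its median move, 1.7 kcal/mol, is at least twice the gap's, 0.3 kcal/mol; these numbers are on the change of medium alone, not on how true the continuum model is.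

Worked on this pair: a move of 0.5 kcal/mol, within the allowance of 0.5 kcal/mol; too close to call in the gas phase, the pair's order is called in the conductor-like model of toluene: the ethyl member has the lower barrier.

How often such an estimate holds was counted on some computed cases of the class; for further cases it may hold less often.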